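Student: How high is the barrier for splitting ethylene out of `[H]/N=C1/CCNC1`, and what does the saddle point look like?

Tutor: Let me answer by showing you how a forecaster handled this when it had only the drawings in hand. The forecaster thought at once that this step should cost a great deal. It reasoned that two strong sigma bonds would be given up in exchange for one carbon-carbon pi bond and one ring bond in a three-membered ring. The forecaster mistakenly judged that the exocyclic imine would compress the angle at the ring carbon even further, when in fact the imine adds strain by making that carbon prefer a wider angle. It thought that the imine might help that carbon bear electron deficiency or radical character, and it thought that the amine lone pair could feed the new bond. The forecaster held that nothing in the array would look like a well-matched pericyclic set, and it expected the reach of nitrogen across the ring to be awkward. A barrier above that of ordinary cycloreversions was therefore expected, with products that should lie above the reactant in energy.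

The forecaster reasoned that such an energy balance should give a late transition state. Both breaking bonds were expected to be strongly stretched. It guessed the carbon-carbon bond to be somewhat longer than the carbon-nitrogen bond, since the forecaster thought the second to be the weaker and more polar of the two.

Now read the drawings yourself. The labelled reaction is `[H]/N=[C:9]1\C[NH:2][CH2:7][CH2:6]1>>[H]/N=[C:9]1/C[NH:2]1.[CH2:6]=[CH2:7]`. The reactant is a five-membered ring that holds C9, an unlabelled methylene, N2, C7 and C6, and C9 carries the exocyclic imine. N2-C9 forms. C6-C9 breaks, and C7-N2 breaks. What remains is the three-membered ring `[H]/N=[C:9]1/C[NH:2]1` beside `[CH2:6]=[CH2:7]`. The four reacting atoms N2, C9, C6 and C7 make up a ring of four at the saddle point.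

Geometry is the thing to ask about next. The calculation gives 1.56 Å for N2-C9 and 1.84 Å for C6-C9 and 2.06 Å for C7-N2 at the transition state. The guess that the carbon-carbon bond would be the longer of the two breaking bonds does not hold.

Distances alone leave open how much bonding is present, and for that we need a convention: charges are IAO charges and bond orders are Wiberg bond orders in the IAO basis, at B3LYP-D3(BJ)/def2-SVP on the data set's geometries. For the new ring bond the calculation gives an N2-C9 bond order of 0.78 at the transition state. The ethylene unit shows a C7-C6 bond order of 1.32. For the two bonds that break, the bond order of C7-N2 at the transition state, 0.38, is smaller than that of C6-C9, 0.54. On how far each has come: N2-C9 has made 72% of its change in bond order at the transition state, and C6-C9 has made 46% of its change in bond order. For the third bond, C7-N2 has made 62% of its change in bond order. Over the set, on average the three forming and breaking bonds stand at 60% of their change in bond order.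

Now we need energies, and again a convention goes with them: unless something else is named, an energy here is an electronic energy at B3LYP-D3/TZVP in the gas phase, and a barrier is counted from the reactant as the data set optimised it on its own. The energies are the RGD1 data set's own, at B3LYP-D3/TZVP; the set assigned the saddle point to this reaction with a trained classifier and reports no path followed from it at a DFT level; bond orders and charges are ours, at B3LYP-D3(BJ)/def2-SVP on the data set's geometries. For the forward step the calculation gives a barrier of 99.2 kcal/mol in electronic energy at B3LYP-D3/TZVP in the gas phase (above the reactant as the data set optimised it on its own). Between the two sides it gives a reaction energy of 51.0 kcal/mol in electronic energy at B3LYP-D3/TZVP in the gas phase (between the molecules of the two sides, each as the data set optimised it on its own). For the back reaction, ethylene adding to the three-membered ring, it gives a reverse barrier of 48.2 kcal/mol in electronic energy at B3LYP-D3/TZVP in the gas phase (above the separate products, each as the data set optimised it on its own).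

That leaves the guesses, one at a time. On the height of the barrier: the blind forecast of 75.0 kcal/mol for the barrier in electronic energy at B3LYP-D3/TZVP in the gas phase (above the reactant as the data set optimised it on its own) came out 24.2 kcal/mol too low. On the character of the saddle point: the blind forecast that the transition state would be late holds: this is a late transition state. On the carbon-carbon bond that breaks: the blind forecast of 2.25 Å for C6-C9 at the transition state came out 0.41 Å too long. On the carbon-nitrogen bond that breaks: the forecast of 2.15 Å for C7-N2 came out 0.09 Å too long, which counts as a hit.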